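`C/[CH:1]=[CH:3]/[CH:5]=[CH2:6].FC[CH:9]=[O:2]`

C1, one end of the diene, carries a methyl group, while C6, the other end, is a bare methylene. The carbonyl carbon C9 carries a fluoromethyl group, and O2 is the carbonyl oxygen. The drawn reaction is `C/[CH:1]=[CH:3]/[CH:5]=[CH2:6].FC[CH:9]=[O:2]>>C[C@H:1]1[CH:3]=[CH:5][CH2:6][C@H:9](CF)[O:2]1`.

The step drawn here, read from left to right, is a hetero-Diels-Alder reaction of a diene with a heterodienophile.

Which bonds change? C6-C9 forms and C1-O2 forms, and a six-membered ring closes. C5-C3 rises to a double bond. C6-C5, C3-C1 and C9-O2 each drop to a single bond. The saddle point in question is the exo one, and its reacting atoms form a ring of six.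

How hard should this be? The forecaster reasoned that the fluoromethyl group would lower the carbonyl pi-star orbital and make C9 more electrophilic. It reasoned that the methyl group would help the diene meet the electron-poor carbonyl. The forecaster also judged the carbon-oxygen pi bond to be strong and polar, and it expected a carbonyl partner to be weaker than an activated alkene.

How far downhill should it go? The forecaster reasoned that two pi bonds would be traded for two sigma bonds, and it expected the strong new carbon-oxygen sigma bond to make the step exothermic.

How high is the climb, then? The level is ωB97M-V/def2-TZVP//B3LYP-D3(BJ)/def2-SVP in the gas phase, the energies are given in electronic energy and a barrier is counted from the separated molecules, unless something else is named. The calculation finds a barrier of 20.6 kcal/mol in electronic energy above the separated molecules at ωB97M-V/def2-TZVP//B3LYP-D3(BJ)/def2-SVP in the gas phase. The blind forecast of 25.0 kcal/mol for the barrier in electronic energy above the separated molecules at ωB97M-V/def2-TZVP//B3LYP-D3(BJ)/def2-SVP in the gas phase proved 4.4 kcal/mol too high.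

Does that number change with the kind of energy? Adding the zero-point term brings a barrier of 23.1 kcal/mol in electronic energy with zero-point energy above the separated molecules at ωB97M-V/def2-TZVP//B3LYP-D3(BJ)/def2-SVP in the gas phase. The enthalpy of activation is the heat taken up at constant pressure in passing from the separated molecules to the saddle point. For this step it appears as a barrier of 22.0 kcal/mol in enthalpy above the separated molecules at ωB97M-V/def2-TZVP//B3LYP-D3(BJ)/def2-SVP in the gas phase. Free energy then brings a barrier of 36.2 kcal/mol in free energy (harmonic, 1 atm) above the separated molecules at ωB97M-V/def2-TZVP//B3LYP-D3(BJ)/def2-SVP in the gas phase. The Grimme treatment of the low modes brings a barrier of 36.5 kcal/mol in free energy (low modes after Grimme, 1 atm) above the separated molecules at ωB97M-V/def2-TZVP//B3LYP-D3(BJ)/def2-SVP in the gas phase. With the standard state changed, the harmonic route arrives at a barrier of 34.3 kcal/mol in free energy (harmonic, 1 M) above the separated molecules at ωB97M-V/def2-TZVP//B3LYP-D3(BJ)/def2-SVP in the gas phase. The Grimme route arrives at a barrier of 34.6 kcal/mol in free energy (low modes after Grimme, 1 M) above the separated molecules at ωB97M-V/def2-TZVP//B3LYP-D3(BJ)/def2-SVP in the gas phase.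

What do other levels make of the same geometries? Side by side, with the saddle point and the minima on both sides kept as optimised at B3LYP-D3(BJ)/def2-SVP, the barrier in electronic energy above the separated molecules in the gas phase comes to 15.0 kcal/mol at B3LYP-D3(BJ)/def2-SVP, 20.6 kcal/mol at M06-2X/def2-TZVP, 16.1 kcal/mol at PBE0-D3(BJ)/def2-TZVP, 18.7 kcal/mol at ωB97X-D/def2-SVP and 20.6 kcal/mol at ωB97M-V/def2-TZVP. Each can also be set against the level of the geometry itself. From B3LYP-D3(BJ)/def2-SVP to M06-2X/def2-TZVP//B3LYP-D3(BJ)/def2-SVP the barrier, counted from the separated molecules, rises by 5.6 kcal/mol; both barriers are in electronic energy in the gas phase. Next, from B3LYP-D3(BJ)/def2-SVP to PBE0-D3(BJ)/def2-TZVP//B3LYP-D3(BJ)/def2-SVP the barrier, counted from the separated molecules, rises by 1.1 kcal/mol; both barriers are in electronic energy in the gas phase. Finally, from B3LYP-D3(BJ)/def2-SVP to ωB97X-D/def2-SVP//B3LYP-D3(BJ)/def2-SVP the barrier, counted from the separated molecules, rises by 3.7 kcal/mol; both barriers are in electronic energy in the gas phase.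

What does a surrounding continuum do? Going from the gas phase to a conductor-like polarizable continuum model of acetonitrile at B3LYP-D3(BJ)/def2-SVP, in electronic energy, raises the barrier, counted from the separated molecules, by 1.2 kcal/mol, and going from the gas phase to the SMD (solvation model based on density) continuum model of acetonitrile at B3LYP-D3(BJ)/def2-SVP, in electronic energy, raises the barrier, counted from the separated molecules, by 1.2 kcal/mol. For the other medium, going from the gas phase to a conductor-like polarizable continuum model of toluene at B3LYP-D3(BJ)/def2-SVP, in electronic energy, moves the barrier, counted from the separated molecules, by 0.7 kcal/mol: the two values count as about the same. With its second model, going from the gas phase to the SMD (solvation model based on density) continuum model of toluene at B3LYP-D3(BJ)/def2-SVP, in electronic energy, moves the barrier, counted from the separated molecules, by 0.8 kcal/mol: the two values count as about the same.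

Where does the step lead?

The path ends with a reaction energy that comes to -29.6 kcal/mol in electronic energy between the minima at the two ends of the path at ωB97M-V/def2-TZVP//B3LYP-D3(BJ)/def2-SVP in the gas phase. The geometry's own level gives a reaction energy that comes to -27.5 kcal/mol in electronic energy between the minima at the two ends of the path at B3LYP-D3(BJ)/def2-SVP in the gas phase. The separate molecules give a reaction energy that comes to -30.2 kcal/mol in electronic energy between the separate, relaxed molecules of the two sides at ωB97M-V/def2-TZVP//B3LYP-D3(BJ)/def2-SVP in the gas phase. The blind forecast of -20.0 kcal/mol for the reaction energy in electronic energy between the separate, relaxed molecules of the two sides at ωB97M-V/def2-TZVP//B3LYP-D3(BJ)/def2-SVP in the gas phase proved 10.2 kcal/mol too high.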